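`O=S(=O)(c1ccccc1)[C:5]([CH:7]=[CH2:4])=[CH2:3].FC[CH:6]=[O:2]`

Two bonds to make: C4-C6 and C3-O2, in `O=S(=O)(c1ccccc1)[C:5]([CH:7]=[CH2:4])=[CH2:3].FC[CH:6]=[O:2]>>O=S(=O)(c1ccccc1)[C:5]1=[CH:7][CH2:4][C@H:6](CF)[O:2][CH2:3]1`. I find no bond that breaks. C3 and C4 are the methylene ends of `[CH2:4]=[CH:7][C:5](=[CH2:3])S(=O)(=O)c1ccccc1`. C6 and O2 are the carbonyl carbon and the carbonyl oxygen of `[O:2]=[CH:6]CF`. So C4 takes the carbon and C3 takes the oxygen. C6-O2 drops to a single bond. C4-C7 drops to a single bond. C5-C3 drops to a single bond. C7-C5 rises to a double bond. The phenylsulfonyl group stays on C5, and C6 keeps its fluoromethyl group. The ring of the product has six atoms: C3, C5, C7, C4, C6 and O2. The step drawn here, read from left to right, is a hetero-Diels-Alder reaction of a diene with a heterodienophile. At the saddle point the reacting atoms form a ring of six atoms, exo.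

Now my questions. How high is the barrier? Counted from where? Does the number change when the level changes? Where does the step end? I take them one at a time.

Every number needs a frame. I name it now: the setting, unless another is named: electronic energy, ωB97M-V/def2-TZVP//B3LYP-D3(BJ)/def2-SVP, the gas phase, with a barrier measured from the separated molecules. The saddle point stands at a 19.9 kcal/mol barrier in electronic energy above the separated molecules at ωB97M-V/def2-TZVP//B3LYP-D3(BJ)/def2-SVP in the gas phase.

Next, the starting point. The two partners also form a complex at the reactant end of the path. That minimum is a second place to start the count. The step has a 25.4 kcal/mol barrier in electronic energy above the complex of the two partners at ωB97M-V/def2-TZVP//B3LYP-D3(BJ)/def2-SVP in the gas phase.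

How far apart do the two starting points lie? Counted from the complex of the two partners the barrier in electronic energy at B3LYP-D3(BJ)/def2-SVP in the gas phase is 7.3 kcal/mol higher than counted from the separated molecules. The depth of the complex is no sharp number here: in a double-zeta basis close partners borrow each other's basis functions, and that lowers both the complex and the transition state by a few kcal/mol against the separated molecules.

I move on to the method. I hold the structures fixed and change only the way the energy is worked out. Level after level on the same structures (the saddle point and the minima on both sides, from B3LYP-D3(BJ)/def2-SVP), the barrier in electronic energy above the separated molecules in the gas phase reads 13.7 kcal/mol at B3LYP-D3(BJ)/def2-SVP, 20.1 kcal/mol at B3LYP/6-31G(d), 19.9 kcal/mol at M06-2X/def2-TZVP and 19.9 kcal/mol at ωB97M-V/def2-TZVP.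

How far does each new level move from the level of the geometry? I take them one by one. Set against B3LYP-D3(BJ)/def2-SVP, B3LYP/6-31G(d)//B3LYP-D3(BJ)/def2-SVP raises the barrier, counted from the separated molecules, by 6.4 kcal/mol; both barriers are in electronic energy in the gas phase. For the other one, set against B3LYP-D3(BJ)/def2-SVP, M06-2X/def2-TZVP//B3LYP-D3(BJ)/def2-SVP raises the barrier, counted from the separated molecules, by 6.2 kcal/mol; both barriers are in electronic energy in the gas phase.

One question is left. The ring is closed at the far end of the path, and I want the energy of that end.

I land on a -25.9 kcal/mol reaction energy in electronic energy between the minima at the two ends of the path at B3LYP-D3(BJ)/def2-SVP in the gas phase. I also get a -27.9 kcal/mol reaction energy in electronic energy between the minima at the two ends of the path at ωB97M-V/def2-TZVP//B3LYP-D3(BJ)/def2-SVP in the gas phase.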